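`C[c:4]1c(=O)o[cH:7][cH:6][cH:9]1.FC(F)(F)[C:2]#[CH:1]>>C[C@:4]12C(=O)O[C@H:7]([CH:6]=[CH:9]1)[C:2](C(F)(F)F)=[CH:1]2`

`C[c:4]1c(=O)o[cH:7][cH:6][cH:9]1.OC[C:2]#[CH:1]>>C[C@@:4]12C(=O)O[C@@H:7]([CH:6]=[CH:9]1)[C:2](CO)=[CH:1]2`

Read from left to right, both reactions drawn here are of one class: each is a Diels-Alder reaction of a 2-pyrone with an alkyne.

The single change between the two drawings is the group on the alkyne: the trifluoromethyl member carries a trifluoromethyl group on C2, and the hydroxymethyl member carries a hydroxymethyl group on the same atom. In both members, C1 at the other end of the alkyne carries a hydrogen. The other partner is the same in both reactions, a pyrone with a methyl group on C4. Its six-membered ring runs from C4 through C9, C6 and C7 to the ring oxygen, then through the carbonyl carbon back to C4. Two bonds form in each reaction, C4-C1 and C7-C2, and none breaks as drawn. C9-C6 rises to a double bond, C4-C9 and C6-C7 drop to single bonds, and C1-C2 drops to a double bond. The changed group therefore sits directly on an atom that gains a bond. Each product is a bicyclic lactone with C4 and C7 as bridgeheads. Three bridges of two atoms join them: the carbonyl carbon with the ring oxygen, C9 with C6, and C1 with C2.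

At 1.0 kcal/mol or less a gap counts as too close to call; the energies in both media rest on the geometries optimised in the gas phase; all barriers here are electronic energies from one level, B3LYP-D3(BJ)/def2-SVP; the zero of both barriers is the separated molecules.

In the gas phase, the trifluoromethyl member has a barrier of 14.4 kcal/mol and the hydroxymethyl member one of 17.9 kcal/mol; the gap is 3.5 kcal/mol, and the lower barrier is the trifluoromethyl member's.

In a conductor-like polarizable continuum model of acetonitrile one finds a barrier of 15.1 kcal/mol for the trifluoromethyl member and of 18.5 kcal/mol for the hydroxymethyl member; the trifluoromethyl member's is the lower by 3.4 kcal/mol.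

With the change of medium the trifluoromethyl member's barrier moves by +0.7 kcal/mol and the hydroxymethyl member's by +0.6 kcal/mol; taken as the hydroxymethyl member's barrier less the trifluoromethyl member's, the gap is +3.5 kcal/mol in the gas phase and +3.4 kcal/mol in the conductor-like model of acetonitrile, a move of 0.1 kcal/mol.

Among 533 counted pairs that 315 reactions of the class form, a gap moves by 0.5 kcal/mol in the median where a barrier moves by 1.2 kcal/mol (sizes alone), and by 0.9 kcal/mol or less in eight pairs of ten; of the 344 pairs whose gap is called in the gas phase, the order is kept in the conductor-like model of acetonitrile by 308, turned round by none and too close to call for 36; this pair is among those counted.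

If a further pair of this class is in question, carry the gap over from the gas phase to the conductor-like model of acetonitrile unchanged and allow 0.9 kcal/mol, which covers eight cases of ten; a single barrier is another matter: its median move, 1.2 kcal/mol, is at least twice the gap's, 0.5 kcal/mol; the 0.9 kcal/mol comes from the spread of the gaps' moves and holds nothing of the error of the continuum model.

Worked on this pair: a move of 0.1 kcal/mol, within the 0.9 kcal/mol that eight of ten keep; and the order stands: the lower barrier is the trifluoromethyl member's in the gas phase and in the conductor-like model of acetonitrile.

How often such an estimate holds was counted on some computed cases of the class; for further cases it may hold less often.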